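In `[CH2:2]=[O+:7][O-:9].C[C:3](c1ccccc1)=[CH2:8]>>C[C@:3]1(c2ccccc2)[O:9][O:7][CH2:2][CH2:8]1`, the bonds to be made are C2-C8 and O9-C3. The step drawn here, read from left to right, is a 1,3-dipolar cycloaddition of a carbonyl oxide to an alkene. No atom leaves either molecule, and the drawing shows no bond broken outright: C2-O7 drops to a single bond, and C8-C3 drops to a single bond. The carbonyl oxide on the left is the parent one, formaldehyde oxide, a chain of three atoms in which the methylene carbon C2 is double-bonded to O7. O7 bears a formal positive charge, and the terminal O9 bears a formal negative charge. Its partner is alpha-methylstyrene, an alkene whose carbon C3 carries a methyl group and a phenyl group and whose other alkene carbon, C8, is a methylene end. C2 and O9, the two termini of the chain, are the atoms that take up the new bonds: C2 bonds to the methylene end C8, and O9 bonds to C3, the carbon with the two substituents. The product on the right is one neutral molecule, a cyclic peroxide. Its ring has five members, three carbon atoms and two oxygen atoms. Both formal charges of the left side are absent from it. C3 is a stereocentre in the product, drawn in one configuration. Both reaction energies are taken between the separate, relaxed molecules of the two sides, the reactant side's energy being taken off the product side's; in this class two molecules become one; geometries, harmonic frequencies and energies are all computed at B3LYP-D3(BJ)/def2-SVP in the gas phase. This step's reaction energy: -67.8 kcal/mol in electronic energy, -63.0 kcal/mol with zero-point energy; the correction is +4.8 kcal/mol. Zero-point energy is what vibrations hold even at absolute zero; two molecules end as one, so free motion has turned into further vibrations, and the product side holds more zero-point energy. Class aside, over 22,029 computed steps in which two molecules become one, none larger than 28 non-hydrogen atoms, the corrections have their median at +4.5 kcal/mol; +3.4 kcal/mol to +5.6 kcal/mol holds four in five; for a step whose class is not counted, that gives: electronic reaction energy plus 4.5 kcal/mol, margin 1.1 kcal/mol. That margin comes from the classes counted, most of them cycloadditions, and holds less often outside them. +5.1 kcal/mol is the median correction of 241 counted steps of this one class; four in five of them lie from +4.5 kcal/mol to +5.5 kcal/mol; this step lies inside that range. With the class known, add 5.1 kcal/mol to a further step's electronic reaction energy to get the one with zero-point energy, with a margin of 0.6 kcal/mol (how far that range reaches from its median); a margin here is on the correction alone, not on the reaction energy's own accuracy. This step by the coarser rule: -63.3 kcal/mol, against -63.0 kcal/mol from the calculation, a gap of 0.3 kcal/mol, inside that rule's margin of 1.1 kcal/mol. The class's rule, worked likewise: -67.8 kcal/mol plus 5.1 kcal/mol gives -62.7 kcal/mol, 0.3 kcal/mol from the computed -63.0 kcal/mol, inside the class's margin of 0.6 kcal/mol; here the two rules come equally near.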